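`O=[C:3]([N:6]=[N+:7]=[N-:9])[C:1]1(c2ccccn2)CCC1>>[N:9]#[N:7].O=[C:3]=[N:6][C:1]1(c2ccccn2)CCC1`

`CC(C)(C)[C:1]1([C:3](=O)[N:6]=[N+:7]=[N-:9])CCC1>>CC(C)(C)[C:1]1([N:6]=[C:3]=O)CCC1.[N:7]#[N:9]`

Taken from left to right as drawn, each of the two reactions is a Curtius rearrangement.

Both reactions turn on the same five labelled atoms. The left-hand side of each reaction is one molecule, an acyl azide, in which C1, a carbon of a four-membered ring, carries the carbonyl carbon C3, and C3 carries the azide chain N6, N7, N9. The right-hand side of each reaction is two molecules: an isocyanate, in which N6 stands on C1 and C3 is bonded to N6 and to the oxygen, and dinitrogen, made up of N7 and N9. The change in bonds is the same for both members. C1-N6 is a new bond of the right-hand side. C1-C3 breaks, and N6-N7 breaks. C3-N6, drawn single on the left-hand side, rises to a double bond; N7-N9, drawn double on the left-hand side, is drawn triple on the right-hand side. The one group that is changed is the substituent on C1: in the 2-pyridyl member a 2-pyridyl group, bonded through the ring carbon next to its ring nitrogen, and in the tert-butyl member a tert-butyl group, bonded through its quaternary carbon. On both sides of each reaction this group stands directly on C1, an atom whose bonds change; on the left-hand side C1 joins it to C3, on the right-hand side to N6.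

The structures of reactants and products were optimised once, at B3LYP-D3(BJ)/def2-SVP, and their harmonic frequencies come from that level too; which member has the lower, that is the more negative, reaction energy is said only for differences above 1.0 kcal/mol; the level B3LYP-D3(BJ)/def2-SVP and the gas phase are common to the four reaction energies; a reaction energy is, for both members, the difference between the separate, relaxed molecules of the two sides, left-hand side subtracted from right-hand side; each free energy is that of ideal gases at 1 atm and 298.15 K; both reactions split one molecule into two; the entropy gained with the new free motion enters only the free energy, with a minus sign.

In electronic energy the reaction energy of the 2-pyridyl member is -46.3 kcal/mol and that of the tert-butyl member -47.2 kcal/mol, 0.9 kcal/mol from each other: no lower member is named.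

The 2-pyridyl member's reaction energy in free energy amounts to -58.6 kcal/mol, the tert-butyl member's to -60.6 kcal/mol; the difference comes to 2.0 kcal/mol, and the lower value belongs to the tert-butyl member.

The difference, the tert-butyl member's reaction energy less the 2-pyridyl member's, is itself a reaction energy: that of a formal exchange, the tert-butyl member's reaction run forwards and the 2-pyridyl member's run backwards.

Between electronic energy and free energy the shifts in reaction energy are -12.3 kcal/mol for the 2-pyridyl member, -13.4 kcal/mol for the tert-butyl member; the difference reads -0.9 kcal/mol in electronic energy and -2.0 kcal/mol in free energy and so changes by 1.1 kcal/mol.

The count for this class covers 297 pairs built from 203 reactions: a pair's difference changes by a median of 0.4 kcal/mol, against 12.7 kcal/mol for a reaction energy alone, both as sizes; in eight pairs out of ten the change is 0.8 kcal/mol or less; a lower member can be named in electronic energy in 148 pairs: in free energy the same member is lower in 126, the other in none, and the call is too close in 22; this pair is one of the pairs counted for the class.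

In the case of one more pair from this class, take the difference in free energy to be its value in electronic energy: within 0.8 kcal/mol of that value eight times out of ten; of the 148 ranked pairs the ranking survives in 126; single reaction energies are shifted at least twice as much, 12.7 kcal/mol against 0.4 kcal/mol in the median; agreement between the two settings is counted; the accuracy of the harmonic treatment is a separate matter.

The rule, applied to this pair, misses by 1.1 kcal/mol, outside the 0.8 kcal/mol allowed; the call is too close in electronic energy; in free energy the lower reaction energy belongs to the tert-butyl member.

How often such an estimate holds was counted on some computed cases of the class; for further cases it may hold less often.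

With the geometries unchanged, a better level, ωB97M-V/def2-TZVP, gives electronic reaction energies of -55.5 kcal/mol for the 2-pyridyl member and -56.5 kcal/mol for the tert-butyl member.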